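The reaction `FC(F)(F)c1ccc([SiH2:3][CH2:5][C:8]#[N:2])cc1>>FC(F)(F)c1ccc([SiH2:3][N:2]=[C:8]=[CH2:5])cc1` starts with Si3 on the methylene carbon C5. Si3 also carries two hydrogens and an aryl ring with a trifluoromethyl group, while C5 is bonded to the cyano carbon C8, itself triple-bonded to N2. On the right of the arrow, Si3 sits on N2, and C5, C8 and N2 form a chain of two cumulated double bonds. The step drawn here, read from left to right, is a 1,3 shift of silicon from carbon to nitrogen in alpha-silyl nitriles. As drawn, the Si3-N2 bond forms, the Si3-C5 bond breaks, and C5-C8 gains double-bond character.

The forecaster pictured Si3 bridging C5 and N2 on its way across. The forecaster thought silicon well suited to this because it should tolerate a five-coordinate-like geometry. The forecaster reasoned that the ring on silicon should make it better at accepting the nitrogen lone pair. It expected this to lower the barrier a little. The forecaster reasoned that the Si3-C5 bond would be largely broken before the Si3-N2 bond had matured, and that this would keep a real barrier in place. For the balance of the step, the forecaster argued that the stronger silicon-nitrogen bond should favour the product. It reasoned that the cyano triple bond with its carbon-carbon single bond should be a more stable pairing than the cumulated double bonds. The forecaster judged that these effects would nearly cancel, and that the product would lie slightly above the reactant.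

For the numbers that follow, energies are given in electronic energy at ωB97M-V/def2-TZVP//B3LYP-D3(BJ)/def2-SVP in the gas phase and a barrier is counted from the reactant at its lowest located minimum, unless something else is named. The calculation places the saddle point at a barrier of 51.4 kcal/mol at ωB97M-V/def2-TZVP//B3LYP-D3(BJ)/def2-SVP in the gas phase, in electronic energy, above the reactant at its lowest located minimum. The blind forecast of 40.0 kcal/mol for the barrier in electronic energy above the reactant at its lowest located minimum at ωB97M-V/def2-TZVP//B3LYP-D3(BJ)/def2-SVP in the gas phase came out 11.4 kcal/mol too low.

The first correction to the bare electronic energy is the zero-point term, which brings a barrier of 50.0 kcal/mol at ωB97M-V/def2-TZVP//B3LYP-D3(BJ)/def2-SVP in the gas phase, in electronic energy with zero-point energy, above the reactant at its lowest located minimum. Enthalpy comes next, with a barrier of 49.7 kcal/mol at ωB97M-V/def2-TZVP//B3LYP-D3(BJ)/def2-SVP in the gas phase, in enthalpy, above the reactant at its lowest located minimum. The harmonic free energy then yields a barrier of 50.3 kcal/mol at ωB97M-V/def2-TZVP//B3LYP-D3(BJ)/def2-SVP in the gas phase, in free energy (harmonic, 1 atm), above the reactant at its lowest located minimum.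

The treatment of low modes after Grimme gives each vibration an entropy between that of a harmonic oscillator and that of a free rotor, closer to the rotor the softer the vibration, while zero-point energy and enthalpy stay harmonic. This treatment yields a barrier of 50.3 kcal/mol at ωB97M-V/def2-TZVP//B3LYP-D3(BJ)/def2-SVP in the gas phase, in free energy (low modes after Grimme, 1 atm), above the reactant at its lowest located minimum.

The standard state is the last choice. The molar state brings a barrier of 50.3 kcal/mol at ωB97M-V/def2-TZVP//B3LYP-D3(BJ)/def2-SVP in the gas phase, in free energy (harmonic, 1 M), above the reactant at its lowest located minimum. With the low-mode treatment it brings a barrier of 50.3 kcal/mol at ωB97M-V/def2-TZVP//B3LYP-D3(BJ)/def2-SVP in the gas phase, in free energy (low modes after Grimme, 1 M), above the reactant at its lowest located minimum.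

The path has a starting point of its own, and from there the count yields a barrier of 50.4 kcal/mol at ωB97M-V/def2-TZVP//B3LYP-D3(BJ)/def2-SVP in the gas phase, in electronic energy, above the minimum at the reactant end of the path.

The step leads to the product. It carries a 9.0 kcal/mol reaction energy at ωB97M-V/def2-TZVP//B3LYP-D3(BJ)/def2-SVP in the gas phase, in electronic energy, between the minima at the two ends of the path. The calculation also has a 7.6 kcal/mol reaction energy at B3LYP-D3(BJ)/def2-SVP in the gas phase, in electronic energy, between the minima at the two ends of the path. It further has a 10.1 kcal/mol reaction energy at ωB97M-V/def2-TZVP//B3LYP-D3(BJ)/def2-SVP in the gas phase, in electronic energy, between the reactant and the product, each at its lowest located minimum. The blind forecast of 5.0 kcal/mol for the reaction energy in electronic energy between the reactant and the product, each at its lowest located minimum at ωB97M-V/def2-TZVP//B3LYP-D3(BJ)/def2-SVP in the gas phase came out 5.1 kcal/mol too low.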